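Read as drawn, each reacting molecule carries its substituents on a carbon that takes part in the change. In the diene `C=CC(=C)Cl`, labelled `Cl[C:5]([CH:2]=[CH2:4])=[CH2:3]`, chlorine sits on the inner carbon C5, which has a double bond to the methylene end C3 and a single bond to C2. C2, the other inner carbon, bears one hydrogen and has a double bond to the second methylene end, C4. The chlorine therefore stands next to the reacting end C3, whereas C4 has C2 and two hydrogens as its neighbours. The alkene `C=C(Br)C=O`, labelled `O=C[C:8](Br)=[CH2:9]`, has its double bond between C8 and C9. C9 is an unsubstituted methylene end. C8 bears a bromine atom and a formyl group, so both substituents share one alkene carbon, and the carbonyl carbon of the formyl group is bonded directly to this reacting atom.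

The whole reaction is `Cl[C:5]([CH:2]=[CH2:4])=[CH2:3].O=C[C:8](Br)=[CH2:9]>>O=C[C@:8]1(Br)[CH2:3][C:5](Cl)=[CH:2][CH2:4][CH2:9]1`. Two bonds form: C4-C9 forms between the two methylene ends, and C3-C8 forms between the remaining diene end and the substituted alkene carbon. No bond breaks. C2-C5 rises to a double bond, C4-C2 drops to a single bond, C5-C3 drops to a single bond, and C9-C8 drops to a single bond. At the transition state the reacting atoms form a ring of six atoms, and the arrangement is exo, with the formyl group s-cis to the C9-C8 double bond.

The product `O=C[C@@]1(Br)CCC=C(Cl)C1`, labelled `O=C[C@:8]1(Br)[CH2:3][C:5](Cl)=[CH:2][CH2:4][CH2:9]1`, is a cyclohexene. Its ring runs through C8, C3, C5, C2, C4 and C9. Chlorine stays on C5, now a carbon of the ring double bond, with C2 as its partner. C3 is a ring methylene between C5 and C8, and C4 and C9 are adjacent ring methylenes. C8 is a quaternary ring carbon that keeps the bromine and the formyl group; it is a stereocentre, drawn here as one enantiomer.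

For this reaction's class there is a card, counted over 39 reactions that we computed ourselves; as drawn, each is a Diels-Alder reaction, and each has a path that joins its two ends; all of them are computed here along the path that puts the dienophile's carbonyl, cyano or nitro group exo (away from the diene's inner carbons) and places the carbon that bears it 1,3 to the diene's substituted carbon on the new ring, and pair a 2-substituted open-chain diene with a 1,1-disubstituted alkene. At ωB97M-V/def2-TZVP//B3LYP-D3(BJ)/def2-SVP in the gas phase, all energies are electronic; a barrier counts from the separated molecules. The card's barriers have a median of 17.6 kcal/mol; eight of ten lie between 15.8 kcal/mol and 18.5 kcal/mol. As an estimate for a member left out, the median of the others has a mean absolute error of 1.0 kcal/mol; for 90% of the members it lies within two kcal/mol. This reaction's own estimate, made without it, is 17.6 kcal/mol. Calculated, the barrier is 17.6 kcal/mol. That lies inside the span of the card's middle eight tenths. The estimate came out exactly right, to the tenth; the card's mean error is 1.0 kcal/mol. At the saddle point, for C4-C9 the card's middle eight tenths run from 1.99 Å to 2.11 Å, the card's estimate is 2.05 Å, the calculated length 2.02 Å; for C3-C8 the card's middle eight tenths run from 2.45 Å to 2.64 Å, the card's estimate is 2.53 Å, the calculated length 2.63 Å. Judged by how far the bond changes have come, the transition state is early.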